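The two sides as drawn: `C(=O)(/C=C/c1cc(OC)[c:5]([cH:6][c:9]1OC)-c1cc(Cl)ccc1)c1ccc(F)cc1.[CH3:1]>>C1=C([C:5](c2cccc(Cl)c2)[C@H:6]([C:9](OC)=C1/C=C/C(=O)c1ccc(F)cc1)[CH3:1])OC`. The forecaster thought of a price before anything else. The ring should give up its stabilization when C6 turns tetrahedral, and the new carbon-carbon sigma bond should repay it.

The change drawn is an attack of a small carbon radical on a ring carbon of a six-membered aromatic ring.

C6 carries only hydrogen. It sits between C5, which bears the chlorophenyl ring, and C9, which bears a methoxy group.

Where would the unpaired electron go in the product? The forecaster reasoned that it would spread over C5, C9 and the ring carbon para to C6. The forecaster judged this placement favorable. The chlorophenyl ring could share the spin if it twisted toward coplanarity. That twist should also limit how much of the stabilization is felt at the saddle point.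

How high should the barrier be? The forecaster reasoned from methyl addition to plain benzene. Spin stabilization from the aryl and methoxy groups should bring the barrier slightly under that reference.

What should the transition state look like? The forecaster pictured an early transition state for a carbon radical adding to an arene. The forming C6-C1 bond should remain long there, and C6 should only be beginning to pyramidalize.

Now the calculation.

The source of the energies and geometries is OrbMol v2 (a neural network potential). Barriers start from the separate molecules, as gas-phase electronic energy.

Methyl addition at C6 comes with a barrier that comes to 7.9 kcal/mol. The blind forecast of 7.0 kcal/mol for the barrier lies 0.9 kcal/mol under the calculated value. The path was followed from a single starting conformer.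

How much energy separates the two sides? The balance is a reaction energy that comes to -17.1 kcal/mol between the separated, relaxed molecules of both sides.

What happens to the ring bonds around C6? The optimised structures show C6-C5 measuring 1.39 Å at the path's reactant end, beside a C9-C6 distance of 1.39 Å at the reactant end of the path. The saddle point has C6-C5 at 1.41 Å at the saddle point and C9-C6 at 1.42 Å at the transition state. The product has C6-C5 measuring 1.50 Å at the end of the path and C9-C6 at 1.49 Å at the product end.

How long is the new bond? The computed product has C6-C1 at 1.55 Å at the end of the path. Against that, the calculation places C6-C1 at 2.18 Å at the saddle point. The forecast of 2.30 Å for C6-C1 is 0.12 Å longer than the calculated value. The potential imitates ωB97M-V/def2-TZVPD. A shift fitted to DFT on like steps raised the energy of the separated reactants by four tenths of a kcal/mol.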